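`C[CH:6](C)[C:5](=O)[CH2:1][CH:9]=O`

Question: how high is the barrier, how long are C6-C9 and C6-C5 at the saddle point, and where does the transition state stand, when `CC(C)C(=O)CC=O` gives `CC(C)C=O` and `C=C=O`?

The forecaster could see the drawn structures and the bonds that change, and nothing of the calculation. With labels the reaction reads `C[CH:6](C)[C:5](=O)[CH2:1][CH:9]=O>>C[CH:6](C)[CH:9]=O.O=[C:5]=[CH2:1]`. In the reactant C6 carries two methyl groups and is bonded to the ketone carbon C5. C5 is bonded to the methylene carbon C1, and C1 to the aldehyde carbon C9. Between reactant and products C6-C9 forms, while C6-C5 breaks and C1-C9 breaks. The reacting atoms C6, C5, C1 and C9 form a ring of four atoms at the transition state.

The forecaster reasoned that a four-center rearrangement of this kind would find poor electronic stabilisation, so it expected a high barrier. It thought that the branched C6 could tolerate the partial radical or cationic character of being bound to both C5 and C9, and that this should bring some relief. It reasoned further that the two carbonyl oxygens would make the cleaving bonds polarisable, and that C9 should accept the incoming carbon well. The forecaster judged that these helps would not outweigh the bookkeeping of bonds lost against bonds made. On this ground it expected a late transition state, with C6-C5 already much stretched. It expected C6-C9 to be fairly well developed, and the two distances should then come out close to one another.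

The energies are electronic energies at B3LYP-D3/TZVP in the gas phase, each side as the set optimised it, each molecule on its own: the energies and the saddle point come from the RGD1 data set, which assigned the saddle point to this reaction with a trained classifier and reports no path followed from it at a DFT level. Ours are the bond orders (Wiberg, IAO basis) and the IAO charges, at B3LYP-D3(BJ)/def2-SVP on the set's geometries.

The geometry of the four-membered ring comes next. For the forming bond the optimised saddle point has a C6-C9 distance of 1.99 Å at the transition state. The forecast of 2.10 Å for C6-C9 was 0.11 Å too long, which counts as a hit. The bond from C6 to the ketone carbon appears with a C6-C5 distance of 2.30 Å. On this second distance: the forecast of 2.15 Å for C6-C5 was 0.15 Å too short, which counts as a hit. The two distances, however, lie further apart than the forecaster expected. The third bond, between the methylene and aldehyde carbons, shows a C1-C9 distance of 1.70 Å, and C1-C9 at the transition state, 1.70 Å, is shorter than C6-C5, 2.30 Å.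

The bond orders tell how much of each change is present in this one picture. C6-C9 has made 52% of its change in bond order at the transition state, and C6-C5 has made 76% of its change in bond order. For the remaining bond, C1-C9 has made 31% of its change in bond order. The bond that becomes the carbon-carbon double bond of the ketene has a bond order of 1.22 for C1-C5. On average the three forming and breaking bonds stand at 53% of their change in bond order. As to the position of the saddle point, the blind forecast that the transition state would be late does not hold: the transition state is central.

Now the energies. The products stand at a reaction energy of 22.6 kcal/mol. For the back reaction the calculation has a reverse barrier above the separate products that comes to 60.8 kcal/mol. In the forward direction the saddle point means an 83.4 kcal/mol barrier above the reactant. The blind forecast of 62.0 kcal/mol for the barrier was 21.4 kcal/mol too low.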